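`COC(=O)[N:6]=[N+:7]=[N-:5].COC[CH:9]=[CH2:2]>>COC[C@@H:9]1[N:5]=[N:7][N:6](C(=O)OC)[CH2:2]1`

`COC(=O)[N:6]=[N+:7]=[N-:5].O=C[CH:9]=[CH2:2]>>COC(=O)[N:6]1[N:7]=[N:5][C@@H:9](C=O)[CH2:2]1`

The pair shown is made of two reactions of a single class: each time, from left to right as drawn, a 1,3-dipolar cycloaddition of an azide to an alkene.

Same in both the methoxymethyl member and the formyl member: the azide on the left-hand side, a chain of N6, N7 and N5 with a methoxycarbonyl group on N6, drawn with a plus charge on N7 and a minus charge on N5. Its partner on the left-hand side is a terminal alkene with the double bond C2-C9: C2 is the bare methylene end, and C9 carries the one substituent. The right-hand side of each reaction is a single molecule, built around a ring of five atoms: N6, N7, N5, C9 and C2. Two bonds form, N6-C2 and N5-C9, and they are what closes the ring. N6-N7 drops to a single bond, and C2-C9 drops to a single bond. The two formal charges are gone on the right-hand side. The one change between the members is the group on C9: methoxymethyl in the methoxymethyl member, formyl in the formyl member. On the left-hand side, that group stands directly on an alkene carbon. On the right-hand side, it stands directly on the ring carbon C9, which holds the new bond to N5 and is bonded to C2. So, on both sides, it sits on an atom whose bonds change.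

The reaction energies compared are electronic ones, for the gas phase; at neither level is a structure relaxed again: reactants and products stand as optimised at B3LYP-D3(BJ)/def2-SVP; right-hand side less left-hand side, taken between the separate, relaxed molecules of the two sides: that is either member's reaction energy; lower means more negative or less positive, and a lower member is named only where the two differ by more than 1.0 kcal/mol.

Taken at B3LYP-D3(BJ)/def2-SVP, the reaction energy is -31.5 kcal/mol in the methoxymethyl member's case and -25.8 kcal/mol in the formyl member's: the methoxymethyl member is lower in reaction energy by 5.7 kcal/mol.

At ωB97M-V/def2-TZVP the reaction energy of the methoxymethyl member is -33.1 kcal/mol and that of the formyl member -27.6 kcal/mol, so that the methoxymethyl member lies 5.5 kcal/mol lower.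

Subtracting the methoxymethyl member's reaction energy from the formyl member's gives the energy of a formal exchange: the formyl member's reaction forwards, the methoxymethyl member's backwards.

The step from B3LYP-D3(BJ)/def2-SVP to ωB97M-V/def2-TZVP changes the reaction energy of the methoxymethyl member by -1.6 kcal/mol and that of the formyl member by -1.8 kcal/mol; with its sign, the difference is +5.7 kcal/mol before and +5.5 kcal/mol after the change, 0.2 kcal/mol apart.

The count for this class covers 837 pairs built from 758 reactions: the median sizes are 2.8 kcal/mol for the shift of a reaction energy and 0.4 kcal/mol for the change of a difference; in eight pairs out of ten the change stays at 1.0 kcal/mol or less; a lower member is named at B3LYP-D3(BJ)/def2-SVP in 574 pairs; at ωB97M-V/def2-TZVP that member stays lower in 482, gives way in 3, and the call is too close in 89; this pair was itself counted for the class.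

On a further pair from this class, the difference at B3LYP-D3(BJ)/def2-SVP is kept as the estimate at ωB97M-V/def2-TZVP, with 1.0 kcal/mol either way covering eight cases out of ten; of the 574 ranked pairs the ranking survives in 482; for a single reaction energy the median shift is 2.8 kcal/mol: at least twice a difference's 0.4 kcal/mol; whether either level is right in itself, these counts do not say.

This pair: a change of 0.2 kcal/mol in the difference, within the 1.0 kcal/mol that covers eight pairs in ten; and the methoxymethyl member keeps the lower reaction energy from B3LYP-D3(BJ)/def2-SVP to ωB97M-V/def2-TZVP.

How often such an estimate holds was counted on some computed cases of the class; for further cases it may hold less often.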